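Two groups sit on the reacting atoms of `CC(C)(C)[C:5](=[CH2:3])[CH-:7][N+:2](C)=[CH2:8]>>CC(C)(C)[C:5]1=[CH:7][N:2](C)[CH2:8][CH2:3]1`: a tert-butyl group on C5 and a methyl group on N2. The other three reacting atoms carry hydrogen alone: C3 and C8 are methylene ends with two hydrogens each, and C7 is a methine carbon with one. The reacting atoms are linked in the sequence C3, C5, C7, N2, C8, and a double bond is drawn at each end of that sequence, C5-C3 and N2-C8. The tert-butyl group stands next to C3 and next to C7; the methyl group stands next to C7 and next to C8. C7, in the middle of the sequence, is flanked by both substituted atoms. The reactant, `[CH2:3]=[C:5]([CH-:7][N+:2](=[CH2:8])C)C(C)(C)C`, is neutral overall and is drawn with a formal negative charge on C7 and a formal positive charge on N2.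

The step drawn here, read from left to right, is a 1,5-electrocyclisation of a C-vinyl azomethine ylide.

Between the two drawings four bonds change. C8-C3 forms and joins the two methylene ends; it is the one new bond of the step, and none of the drawn bonds breaks. N2-C8 drops to a single bond. C5-C3 drops to a single bond. C7-C5 rises to a double bond. The product, `C[N:2]1[CH:7]=[C:5](C(C)(C)C)[CH2:3][CH2:8]1`, is a five-membered ring of one nitrogen and four carbons, which runs N2, C7, C5, C3, C8 and back to N2. It carries no formal charges, and its one carbon-carbon double bond lies between C5 and C7. The tert-butyl group remains on C5, now a ring carbon of that double bond, and the methyl group remains on N2, now a neutral nitrogen bonded to C7 and C8. C3 and C8, the methylene ends of the reactant, are adjacent ring methylene groups in the product. C7 keeps its one hydrogen, and C3 and C8 keep their two each. One molecule goes in and one comes out, and the product is an isomer of the reactant.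

How far a bond has come means the share that it has made of its change in Wiberg bond order between the path's two ends; energies are electronic, at B3LYP-D3(BJ)/def2-SVP, in the gas phase, counted from the minimum at the reactant end of the path. 9.9 kcal/mol is the barrier, -41.8 kcal/mol the reaction energy. At the saddle point C8-C3 measures 2.50 Å (bond order 0.42). The forming bond has come 31% of its way at the saddle point; the 95 steps of its class computed alike show a median of 31%, eight of ten between 30% and 33%: this step lies at that median. Of these steps the half with a reaction energy of -40.9 kcal/mol or under has its saddle points at a median of 31%, the other half at 32%: within a point of each other: in this class the two halves do not part; this step is of the more downhill half. Its class beside two others computed alike, in the order of their median reaction energies; each gives that median and the median of how far the bonds have come at the saddle points: this step's class, 95 steps: -40.9 kcal/mol, 31%; a [3,3]-sigmatropic rearrangement of an allylic cyanate or thiocyanate to an isocyanate or isothiocyanate, 165 steps: -29.7 kcal/mol, 38%; a 1,3-shift of a silyl group from nitrogen to oxygen, 90 steps: +4.7 kcal/mol, 50%. Eight of ten or more of the steps of this step's class keep within 2 points of its median; allow for as much on a next step of the class.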